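`CC[C:4]#[N+:3][CH2-:2].FC(F)(F)[C:7]#[CH:8]`

Look at the bonds that have to be made and broken: does C4 end up joined to C8, and C2 to C7? Here is the step as drawn: `CC[C:4]#[N+:3][CH2-:2].FC(F)(F)[C:7]#[CH:8]>>CC[C:4]1=[N:3][CH2:2][C:7](C(F)(F)F)=[CH:8]1`. The step drawn here, read from left to right, is a 1,3-dipolar cycloaddition of a nitrile ylide to an alkyne. What stands on the left? The nitrile ylide `CC[C:4]#[N+:3][CH2-:2]` has C2 as a methylene end with a formal negative charge, bonded to N3 with a formal positive charge, and N3 is triply bonded to C4, which bears an ethyl group. The alkyne `FC(F)(F)[C:7]#[CH:8]` has its triple bond between C8 and C7; C7 bears a trifluoromethyl group and C8 bears one hydrogen. And on the right? The product `CC[C:4]1=[N:3][CH2:2][C:7](C(F)(F)F)=[CH:8]1` is a molecule with a five-membered ring holding one nitrogen. You walk round that ring as C4, N3, C2, C7, C8. Which bonds are new? C4-C8 forms and C2-C7 forms. Which are gone? The drawing shows no bond broken. C8-C7 is a double bond on the product side, C4 is doubly bonded to N3, and the formal charges on C2 and N3 are gone. Reaction energies are differences between the separate, relaxed molecules of the two sides; all energies are electronic energies in the gas phase; the geometries come from B3LYP-D3(BJ)/def2-SVP and stay the same at both levels. For this step the calculation gives a reaction energy of -100.1 kcal/mol at M06-2X/def2-TZVP and of -104.3 kcal/mol at ωB97M-V/def2-TZVP; the shift is -4.2 kcal/mol. For this class (296 counted steps), the shift has its median at -4.8 kcal/mol; -5.7 kcal/mol to -4.2 kcal/mol holds eight of ten; this step is among those counted and lies at the upper end of that span. With a further step of this class in hand, the reaction energy at ωB97M-V/def2-TZVP is estimated as the one at M06-2X/def2-TZVP less 4.8 kcal/mol; the margin is 0.9 kcal/mol, as far as that span reaches from the median; that margin is on the change of level alone. Worked on this step, -100.1 kcal/mol less 4.8 kcal/mol makes -104.9 kcal/mol; the value computed at ωB97M-V/def2-TZVP is -104.3 kcal/mol, 0.6 kcal/mol away, inside the margin.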